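`N#C[C:6]#[C:1][CH2:4][O:2][S@:8](=O)c1ccccc1`

The bonds to make and break are C6-S8 and C4-O2, and the drawing to read them from is `N#C[C:6]#[C:1][CH2:4][O:2][S@:8](=O)c1ccccc1>>N#C[C:6](=[C:1]=[CH2:4])[S:8](=O)(c1ccccc1)=[O:2]`. The step drawn here, read from left to right, is a [2,3] rearrangement of a propargyl sulfinate to an allenyl sulfone.

The molecule on the left is an open chain. C6 bears the cyano group and is joined to C1 by a triple bond; C1 is joined by a single bond to the methylene carbon C4, which carries O2. O2 is singly bonded to S8, and S8 also holds a phenyl ring and one other oxygen, drawn double. S8 is drawn as a stereocentre. Read along the chain, C6, C1, C4, O2 and S8 stand as five atoms in a row, and the new bond C6-S8 joins the two ends of that row.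

The molecule on the right is an allene with a cyano group and a phenyl sulfone group on the same carbon, C6. C4 is now a terminal methylene end, with C1 as its one neighbour other than hydrogen. C1-C4 rises to a double bond. C6-C1 is drawn as a double bond here, and C1 carries no substituent. O2 has S8 as its one neighbour, and O2-S8 rises to a double bond. S8 now has four neighbours and is drawn with no stereo mark.

Reaction energies are differences between the reactant and the product, each at its lowest located minimum; the energies are electronic, in the gas phase; the two levels differ in how the energy is computed, not in the structures: the geometries are those of B3LYP-D3(BJ)/def2-SVP. From M06-2X/def2-TZVP to ωB97M-V/def2-TZVP this step's reaction energy goes from -8.0 kcal/mol to -11.6 kcal/mol; that is a shift of -3.6 kcal/mol. Within the class, over 85 counted steps, the median shift is -3.1 kcal/mol and eight of ten fall between -3.6 kcal/mol and -2.5 kcal/mol; this step is among those counted and lies at the lower end of that span. For a further step in this class, the estimate of the reaction energy at ωB97M-V/def2-TZVP is the value at M06-2X/def2-TZVP less 3.1 kcal/mol, with a margin of 0.6 kcal/mol (how far that span reaches from its median); the margin is on the shift between the two levels alone, not on how accurate either level is. Applied to this step, the rule turns -8.0 kcal/mol into -11.1 kcal/mol (less 3.1 kcal/mol), against -11.6 kcal/mol at ωB97M-V/def2-TZVP, 0.5 kcal/mol away, inside the margin; taken over unchanged, the value at M06-2X/def2-TZVP would lie 3.6 kcal/mol from the one at ωB97M-V/def2-TZVP.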